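`CC(C)/[CH:7]=[S+:3]/[O-:1].C[C:8](C)=[CH:9]C=O`

What does exchanging the formyl group on C9 for a difluoromethyl group do to the barrier and the transition state of the cycloaddition `CC(C)/[CH:7]=[S+:3]/[O-:1].C[C:8](C)=[CH:9]C=O>>CC(C)[C@@H:7]1[S:3][O:1][C:8](C)(C)[C@@H:9]1C=O`? In both members the partner `CC(C)/[CH:7]=[S+:3]/[O-:1]` brings C7, which carries an isopropyl group and is double-bonded to S3, and S3 carries O1. The alkene `C[C:8](C)=[CH:9]C=O` of the formyl member, like `C[C:8](C)=[CH:9]C(F)F` of the difluoromethyl member, has two methyl groups on C8 and the varied group on C9. C7-C9 forms and O1-C8 forms, while C7-S3 and C9-C8 each drop to a single bond. The product has a five-membered ring made of C7, S3, O1, C8 and C9. The one change sits directly on C9, an atom that gains a bond to C7.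

From these structures the forecaster reasoned that the rate would depend on how well the group on C9 pulls density out of the double bond. It expected the formyl group to do this by conjugation with the alkene, which would lower the empty orbital of the alkene. The difluoromethyl group should withdraw only through the bonds and should leave the conjugation unextended. The forecaster expected the formyl member to have the clearly lower barrier, and it guessed a definite size for the gap.

Unless something else is named, an energy here is an electronic energy at ωB97M-V/def2-TZVP on geometries from B3LYP-D3(BJ)/def2-SVP in the gas phase, and a barrier is counted from the separated molecules. The blind forecast that the formyl member would have the lower barrier holds: the barrier in electronic energy above the separated molecules at ωB97M-V/def2-TZVP//B3LYP-D3(BJ)/def2-SVP in the gas phase for the difluoromethyl member, 16.1 kcal/mol, is higher than that for the formyl member, 13.3 kcal/mol. Now the size of the gap. The blind forecast of 4.0 kcal/mol for the gap by which the formyl member would lie below the other, both barriers taken in electronic energy above the separated molecules at ωB97M-V/def2-TZVP//B3LYP-D3(BJ)/def2-SVP in the gas phase, came out 1.2 kcal/mol too large, which counts as a hit. Set as one difference in the calculation, the barrier in electronic energy above the separated molecules at ωB97M-V/def2-TZVP//B3LYP-D3(BJ)/def2-SVP in the gas phase of the difluoromethyl member lies 2.8 kcal/mol above that of the formyl member. Beside this stands a second pair of barriers: the barrier in electronic energy above the separated molecules at B3LYP-D3(BJ)/def2-SVP in the gas phase for the formyl member, 3.0 kcal/mol, and that for the difluoromethyl member, 3.6 kcal/mol, are about the same.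

Each transition state comes next, with its bonds and charges taken one at a time. Charges are IAO charges and bond orders are Wiberg bond orders in the IAO basis, at B3LYP-D3(BJ)/def2-SVP. At both saddle points the reacting atoms form a ring of five atoms, endo in each, and the formyl member is also s-trans. On the position along the path, the transition state is early in both members.

How long is the forming bond at C9, the atom that carries the group? C7-C9 at the transition state of the difluoromethyl member, 2.25 Å, is shorter than that bond at the transition state of the formyl member, 2.32 Å. The other new bond closes at C8, the atom with the two methyl groups. O1-C8 at the transition state of the formyl member, 2.01 Å, is shorter than that bond at the transition state of the difluoromethyl member, 2.18 Å.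

Charges on three reacting atoms come next. At the atom that carries the group, the charge on C9 at the transition state of the formyl member, -0.24 e, and that at the transition state of the difluoromethyl member, -0.23 e, are about the same. At its partner in the new bond, the charge on C7 at the transition state of the formyl member, -0.23 e, is more positive than that at the transition state of the difluoromethyl member, -0.26 e. The oxygen completes the three: the charge on O1 at the transition state of the formyl member, -0.70 e, is more positive than that at the transition state of the difluoromethyl member, -0.74 e.

Where does the step end? The two products give the last comparison: the reaction energy in electronic energy between the separate, relaxed molecules of the two sides at ωB97M-V/def2-TZVP//B3LYP-D3(BJ)/def2-SVP in the gas phase for the formyl member, -34.8 kcal/mol, and that for the difluoromethyl member, -34.5 kcal/mol, are about the same.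

And the bond lengths at the transition state, set beside the barrier?

In this pair the lower barrier in electronic energy above the separated molecules at ωB97M-V/def2-TZVP//B3LYP-D3(BJ)/def2-SVP in the gas phase goes with the longer C7-C9 distance at the transition state.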